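Amino and hydroxyl groups sit on both reacting carbons of the reaction `C[C@@:7](N)([OH:5])[C:2](N)(O)[OH:9]>>C[C@:7](N)([OH:9])[C:2](N)(O)[OH:5]`. What changes in this step is this: two carbon-oxygen bonds form and two carbon-oxygen bonds break; the class of this step holds steps that start from one molecule, taken from two public data sets and computed anew, that share one pattern of such changes with it. Membership goes by the changing bonds and by which of them share an atom, not by what else the molecule bears; the largest member has 9 non-hydrogen atoms. The reactant `C[C@@:7](N)([OH:5])[C:2](N)(O)[OH:9]` is a chain of three carbons with eight non-hydrogen atoms in all: three carbons, two nitrogens and three oxygens. The methyl group at the end of the chain stands on C7, which also bears an amino group and the hydroxyl oxygen O5 and is bonded to C2. C7 is the one stereocentre of the drawn molecule. C2 bears an amino group and two hydroxyl groups, one of which holds the labelled oxygen O9. Neither reacting carbon carries a hydrogen atom. The two labelled hydroxyl oxygens exchange places between these adjacent carbons: C2-O9 breaks and C7-O5 breaks, while C2-O5 forms and C7-O9 forms. At the saddle point, C2, O5, C7 and O9 make up a ring of four atoms. In the product `C[C@:7](N)([OH:9])[C:2](N)(O)[OH:5]`, C7 bears O9 and C2 bears O5, and the configuration drawn at C7 is the opposite of that in the reactant. Measured from the minimum at the reactant end of the path, the two barriers share one level, B3LYP-D3(BJ)/def2-SVP in the gas phase, which also gave geometries and harmonic frequencies; in this class one molecule passes through the saddle point. A barrier with zero-point energy is the electronic barrier plus the change in the energy that vibrations retain at absolute zero. This step's barrier goes from 80.7 kcal/mol in electronic energy to 76.2 kcal/mol with zero-point energy: by -4.5 kcal/mol. The class is counted over 127 steps: their median correction is -3.4 kcal/mol, and four in five of them fall between -4.2 kcal/mol and -2.8 kcal/mol; the step told here lies under that range. On a further step of the class take 3.4 kcal/mol off the electronic barrier and keep a margin of 0.8 kcal/mol: that held in at least four of five counted steps. 80.7 kcal/mol less 3.4 kcal/mol leaves 77.3 kcal/mol; computed: 76.2 kcal/mol; the gap, 1.1 kcal/mol, lies outside the margin.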